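`O=[c:5]1[o:6][c:1](-c2ccc(-c3cccc(F)c3)s2)[n:4][s:3]1`

The thiophene ring on C1 and the carbonyl oxygen on C5 are the groups at the reacting atoms of this reaction: `O=[c:5]1[o:6][c:1](-c2ccc(-c3cccc(F)c3)s2)[n:4][s:3]1>>O=[C:5]=[O:6].Fc1cccc(-c2ccc([C:1]#[N+:4][S-:3])s2)c1`. As drawn, from left to right, this step is a loss of carbon dioxide from a 1,3,4-oxathiazol-2-one to a nitrile sulfide.

Which molecule stands on the left? It is `O=c1oc(-c2ccc(-c3cccc(F)c3)s2)ns1`, a five-membered ring of two carbons, one oxygen, one nitrogen and one sulfur, with the carbonyl oxygen outside the ring. The thiophene is attached through a carbon next to its sulfur, and the other carbon next to that sulfur bears a fluorophenyl ring, with the fluorine meta to the link.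

Which molecules stand on the right? There are two: `O=C=O`, carbon dioxide, and `Fc1cccc(-c2ccc(C#[N+][S-])s2)c1`, the nitrile sulfide.

Which bonds are gone? C1-O6 breaks, and S3-C5 breaks. Both belong to the ring, which is open on the right: C5, O6 and the carbonyl oxygen make up the carbon dioxide, and C1, N4 and S3 form a chain.

Which bonds are new? No new bond joins two atoms that were unbonded on the left. C5-O6 rises to a double bond, the partner of the carbonyl bond at C5. C1-N4, a double bond in the ring as drawn, is a triple bond on the right.

Where do formal charges appear? The reactant is drawn with none. In the nitrile sulfide, N4 bears a formal positive charge and S3, the end of the chain, a formal negative charge.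

A reaction energy here is the product side's energy less the reactant side's, taken between the separate, relaxed molecules of the two sides; the geometries, the harmonic frequencies and the energies all come from one level, B3LYP-D3(BJ)/def2-SVP in the gas phase; in this class one molecule becomes two; each species counts as an ideal gas at 1 atm, 298.15 K. The electronic reaction energy of this step, 13.3 kcal/mol, becomes -0.7 kcal/mol in free energy: the correction amounts to -14.0 kcal/mol. By itself the entropy term is -12.7 kcal/mol: each of the two products has translation and rotation of its own, where the one reactant had a single share; the remaining -1.3 kcal/mol of the correction comes from zero-point energy and thermal enthalpy. Class aside, over 8,144 computed steps in which one molecule becomes two, none larger than 24 non-hydrogen atoms, the corrections have their median at -15.1 kcal/mol; -17.1 kcal/mol to -13.3 kcal/mol holds four in five; so a step of no known class is estimated by its electronic reaction energy less 15.1 kcal/mol, with 2.0 kcal/mol as the margin. That margin comes from the steps counted, most of which lose a small molecule, and does not hold for every class: many steps that split a molecule take off about 18 kcal/mol. Counting this class alone, 261 steps give a median correction of -14.0 kcal/mol, four in five between -14.4 kcal/mol and -13.8 kcal/mol; this step lies inside that range. The reaction energy in free energy of a further step of this class is estimated by its electronic reaction energy less 14.0 kcal/mol, the margin being 0.4 kcal/mol, that range's farthest reach from its median; neither margin says how accurate a reaction energy is at this level: each measures the spread of the correction. On this step, by the count of molecules alone, 13.3 kcal/mol less 15.1 kcal/mol gives -1.8 kcal/mol, 1.1 kcal/mol from the computed -0.7 kcal/mol: inside the count's margin of 2.0 kcal/mol. The class's rule on this step: 13.3 kcal/mol less 14.0 kcal/mol gives -0.7 kcal/mol, which is the computed value to the tenth; here the class's rule comes nearer. On the same geometries ωB97M-V/def2-TZVP gives this step an electronic reaction energy of +22.3 kcal/mol. In free energy that makes +8.3 kcal/mol, so the sign there depends on the level.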